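Which bonds have to be made and broken here? You can read them off the reaction: `c1coc(C[C:3](Cc2ncco2)=[O+:8][O-:2])n1.C[OH:9]>>C[O:9][C:3](Cc1ncco1)(Cc1ncco1)[O:8][OH:2]`. The step drawn here, read from left to right, is an addition of the O-H bond of a single water or alcohol molecule across a carbonyl oxide, computed in the gas phase.

On the product side, C3-O9 and O2-H9 are new, and O9-H9 is gone. You will also see that C3-O8, drawn double on the left, drops to a single bond.

What is the molecule on the left? It is the carbonyl oxide `[O-:2][O+:8]=[C:3](Cc1ncco1)Cc1ncco1`, with the atoms C3, O8 and O2 in a chain. C3 is double-bonded to O8, and O8 is single-bonded to O2. O8 carries a formal positive charge and O2 a formal negative charge. Beyond O8, C3 bears two identical arms, each beginning with a methylene group. Each of those methylene groups carries an oxazole ring, a five-membered ring of three carbons, one oxygen and one nitrogen, bonded through the carbon that lies between the ring oxygen and the ring nitrogen.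

And its partner? That is methanol, `C[OH:9]`, with a methyl group on O9 and H9 as the hydrogen on that oxygen.

What do you find on the right? There is one neutral molecule, `C[O:9][C:3](Cc1ncco1)(Cc1ncco1)[O:8][OH:2]`, with no formal charges left. Where has H9 gone? It passes from O9 to O2, and O2, still bonded to O8, now ends a hydroperoxy group. C3 has four single bonds: to O9 of a methoxy group, to O8 of the hydroperoxy group, and to the two methylene carbons.

Electronic energies in the gas phase are used throughout; reaction energies are differences between the separate, relaxed molecules of the two sides; one set of geometries, optimised at B3LYP-D3(BJ)/def2-SVP, serves both levels.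

From B3LYP-D3(BJ)/def2-SVP to B3LYP-D3(BJ)/def2-TZVP this step's reaction energy goes from -51.3 kcal/mol to -41.4 kcal/mol, a shift of +9.9 kcal/mol.

Among the 95 steps counted for this class, shifts run from +6.6 kcal/mol to +10.3 kcal/mol in eight cases of ten, with a median of +8.8 kcal/mol; this step is among those counted and lies inside that span.

Given a further step of the class, the reaction energy at B3LYP-D3(BJ)/def2-TZVP is estimated as the one at B3LYP-D3(BJ)/def2-SVP plus 8.8 kcal/mol, usually to within 2.2 kcal/mol, that span's farthest reach from its median; it is the shift's spread that the margin measures: how near either level comes to the true value is another matter.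

Applied to this step, the rule turns -51.3 kcal/mol into -42.5 kcal/mol (plus 8.8 kcal/mol); the value computed at B3LYP-D3(BJ)/def2-TZVP is -41.4 kcal/mol, 1.1 kcal/mol away, inside the margin.

How often such an estimate holds was counted on some computed cases of the class; for further cases it may hold less often.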